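Notes to self, starting at the reactant end, where the two partners still have all their own bonds. One partner is `CC(C)(C)[C:9]#[N+:6][CH2-:7]`: a methylene carbon C7 with a formal negative charge, bonded to N6 with a formal positive charge, which is triply bonded to C9, and C9 carries the tert-butyl group. The other partner is `C[C:8]#[C:3]Br`: an alkyne with bromine on C3 and a methyl group on C8. The product is `CC(C)(C)[C:9]1=[N:6][CH2:7][C:3](Br)=[C:8]1C`, a five-membered ring.

Reading the drawn structures side by side: C9-C8 forms and C7-C3 forms, so the ring closes through the two ends of the three-atom unit C7, N6, C9 and the two alkyne carbons. The alkyne bond C8-C3 drops to a double bond, and so does the C9-N6 triple bond. In the product the methylene C7 sits next to the bromine-bearing C3, and the tert-butyl-bearing C9 sits next to the methyl-bearing C8.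

Questions to carry along the path. Where on the path does the transition state lie? How high is it? How do the two new bonds compare at the top? Does the path go through in a single sweep or in parts?

Conventions once, to keep the numbers readable later: charges are IAO charges and bond orders are Wiberg bond orders in the IAO basis. Also, the level is B3LYP-D3(BJ)/def2-SVP in the gas phase and the energies are given in electronic energy, unless something else is named; a barrier is counted from the complex of the two partners.

On the shape of the whole thing, the path has a single stage. As for the location of the top, the transition state comes at 23% of the stretch of the path in which the bonds change. Judged by how far the bond changes have come, the transition state is early.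

Now look at the two carbon-carbon gaps close to that place. The calculation finds that at 24% of the stretch of the path in which the bonds change the electronic energy at B3LYP-D3(BJ)/def2-SVP in the gas phase is 12.7 kcal/mol above the complex of the two partners, with C9-C8 at 2.58 Å (bond order 0.18), C7-C3 at 2.44 Å (0.20). For the comparison of the two new bonds at the top, C7-C3 and C9-C8 are about equally far along at the transition state.

The height of the climb comes out as a 12.7 kcal/mol barrier in electronic energy above the complex of the two partners at B3LYP-D3(BJ)/def2-SVP in the gas phase. A single-point energy on the same geometries has a 14.0 kcal/mol barrier in electronic energy above the complex of the two partners at ωB97M-V/def2-TZVP//B3LYP-D3(BJ)/def2-SVP in the gas phase.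

Past the top, each new bond has its own midpoint to note. In the calculation, C7-C3 reaches half of its change at 43% of the stretch of the path in which the bonds change, and C9-C8 reaches half of its change at 54% of that stretch.

What remains is the product end of the stretch. The things to check there are the lengths and bond orders of the two ring-closing bonds, and where the energy stands relative to the starting complex. Computed for that end, at 97% of the stretch of the path in which the bonds change the electronic energy at B3LYP-D3(BJ)/def2-SVP in the gas phase is 59.4 kcal/mol below the complex of the two partners, with C9-C8 at 1.72 Å (bond order 0.93), C7-C3 at 1.51 Å (1.01).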